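The two reactions are the 4-fluorophenyl member, `Fc1ccc([C@@H:7]2[CH2:1][CH:2]=[N:8]2)cc1>>Fc1ccc(/[CH:7]=[N:8]/[CH:2]=[CH2:1])cc1`, and the methyl member, `C[C@H:7]1[CH2:1][CH:2]=[N:8]1>>C/[CH:7]=[N:8]/[CH:2]=[CH2:1]`. The pair shown is made of two reactions of a single class: from left to right as drawn, a four-electron ring opening of a 1-azetine each time.

The same four atoms carry the change in both members: C1, C2, N8 and C7. On the left-hand side of each reaction they make up a four-membered ring, in which C7 is bonded to C1 and to N8, C1 is bonded to C2, and C2 is joined to N8 by a double bond. C1 is a methylene carbon of the ring, while C2 and C7 each bear one hydrogen. On the right-hand side the ring is gone, and the four atoms form an open chain running C7, N8, C2, C1, with C1 as a methylene end. The bond that breaks is C1-C7. Between atoms that stay bonded, C1-C2 rises to a double bond, N8-C7 rises to a double bond, and C2-N8 drops to a single bond. The one group that is changed sits on C7: the 4-fluorophenyl member has a 4-fluorophenyl group there, and the methyl member has a methyl group. On the left-hand side this group stands on a ring atom at one end of C1-C7, and on the right-hand side it stands on the same atom at the end of the chain, directly on an atom whose bonds change.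

Reactants and products keep the structures optimised at B3LYP-D3(BJ)/def2-SVP, at whichever level their energy is computed; neither the kind of energy nor the medium changes: each number is an electronic reaction energy in the gas phase; both reaction energies are defined alike: the difference between the reactant and the product, each at its lowest located minimum, with the left-hand side subtracted; two reaction energies within 1.0 kcal/mol of each other are too close to call; otherwise the more negative one is named as the lower. The reaction energies at M06-2X/def2-TZVP are -12.0 kcal/mol (the 4-fluorophenyl member) and -8.0 kcal/mol (the methyl member); the two differ by 4.0 kcal/mol, with the 4-fluorophenyl member the lower. At ωB97M-V/def2-TZVP the reaction energy of the 4-fluorophenyl member is -9.6 kcal/mol and that of the methyl member -6.3 kcal/mol: a difference of 3.3 kcal/mol, and the 4-fluorophenyl member lies lower. Subtracting the 4-fluorophenyl member's reaction energy from the methyl member's gives the energy of a formal exchange: the methyl member's reaction forwards, the 4-fluorophenyl member's backwards. On going from M06-2X/def2-TZVP to ωB97M-V/def2-TZVP the reaction energy of the 4-fluorophenyl member shifts by +2.4 kcal/mol, the one of the methyl member by +1.7 kcal/mol: the difference goes from +4.0 kcal/mol to +3.3 kcal/mol, a change of 0.7 kcal/mol. From 336 reactions of this class 399 pairs were formed and counted: 0.2 kcal/mol is the median size of a difference's change, 2.1 kcal/mol that of a reaction energy's shift; in eight pairs out of ten the change is 0.6 kcal/mol or less; a lower member is named at M06-2X/def2-TZVP in 296 pairs; at ωB97M-V/def2-TZVP that member stays lower in 273, gives way in none, and the call is too close in 23; this pair is part of that count. For one more pair from the class, the difference at M06-2X/def2-TZVP is kept as the estimate at ωB97M-V/def2-TZVP, with 0.6 kcal/mol either way covering eight cases out of ten; in 273 of the 296 ranked pairs the lower member stays the same; one reaction energy alone shifts by 2.1 kcal/mol in the median, at least double the 0.2 kcal/mol of a difference; agreement between the two settings is counted; the accuracy of either level is a separate matter. This pair: a change of 0.7 kcal/mol in the difference, outside the 0.6 kcal/mol that covers eight pairs in ten; the ranking is the same both times: the 4-fluorophenyl member lies lower at M06-2X/def2-TZVP and at ωB97M-V/def2-TZVP.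

How often such an estimate holds was counted on some computed cases of the class; for further cases it may hold less often.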